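The groups on and next to the reacting atoms can be read straight off the drawing: `CCC[S:8][O:4][CH2:2][C:9]#[C:6]C(F)(F)F>>CCC[S@@:8](=[O:4])[C:6](C(F)(F)F)=[C:9]=[CH2:2]`. As drawn, from left to right, this step is a [2,3]-sigmatropic rearrangement of a propargylic sulfenate to an allenyl sulfoxide.

Start at the sulfur end of the reactant. S8 carries an unbranched propyl chain and has one other single bond, to O4. O4 links S8 to C2, a methylene carbon with two hydrogens. C2 is joined to C9, one end of the carbon-carbon triple bond, and C9 bears nothing beyond its neighbours C2 and C6. C6, the other end of the triple bond, carries the trifluoromethyl group. The reacting chain therefore runs S8, O4, C2, C9, C6, with the propyl chain on one end and the trifluoromethyl group on the other.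

Across the step, one bond forms and one breaks. C6-S8 forms, joining the two ends of that chain. C2-O4 breaks, and the methylene carbon is cut loose from oxygen. Three further bonds change order as drawn. C9-C2 rises to a double bond. O4-S8 rises to a double bond. C6-C9 drops from a triple bond to a double bond. At the saddle point the reacting atoms form a ring of five atoms, made up of C2, O4, S8, C6 and C9. The product `[CH2:2]=[C:9]=[C:6]([S@:8](=[O:4])CCC)C(F)(F)F` is new in two places: two adjoining double bonds run from C6 through C9 to C2, and the sulfur now bears a double-bonded oxygen, the propyl chain and C6, drawn with one defined configuration.

Both barriers are electronic energies in the gas phase, counted from the reactant at its lowest located minimum, on geometries from B3LYP-D3(BJ)/def2-SVP. At B3LYP-D3(BJ)/def2-SVP this step's barrier is 18.2 kcal/mol, at ωB97M-V/def2-TZVP 15.5 kcal/mol: a move by -2.7 kcal/mol. That move has a median of +1.4 kcal/mol in its class (65 steps computed alike) and runs from 0.0 kcal/mol to +2.8 kcal/mol in eight of ten: this step lies under the lower end of that span. In eight of ten or more of these steps the class's median, added to the barrier at B3LYP-D3(BJ)/def2-SVP, gave the barrier at ωB97M-V/def2-TZVP to within 1.4 kcal/mol: on a next step of the class computed alike allow for that much. For this step the sum is 19.6 kcal/mol and the barrier at ωB97M-V/def2-TZVP 15.5 kcal/mol: 4.1 kcal/mol apart, outside the allowance; with nothing added the two barriers lie 2.7 kcal/mol apart; this step is one of the 65 steps counted.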